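`[CH2:5]=[CH:9][CH:8]=[O:6].CCO[CH:7]=[CH2:4]`

An ethoxy group sits on C7 of ethyl vinyl ether, `CCO[CH:7]=[CH2:4]`, and an aldehyde oxygen, O6, sits on C8 of acrolein, `[CH2:5]=[CH:9][CH:8]=[O:6]`; the product side holds one molecule, `CCO[C@H:7]1[CH2:5][CH:9]=[CH:8][O:6][CH2:4]1`. As drawn, from left to right, this step is a hetero-Diels-Alder reaction of a heterodiene with an alkene. On the acrolein side the reacting ends are the methylene carbon C5 and O6; on the ether side they are C7 and the methylene carbon C4. Two bonds form: C5-C7 joins the methylene end of acrolein to the ethoxy-bearing carbon, and O6-C4 joins the aldehyde oxygen to the methylene end of the ether. C5-C9, C8-O6 and C7-C4 each drop to a single bond, and C9-C8 rises to a double bond. The product is a six-membered ring of C7, C5, C9, C8, O6 and C4, with O6 as its one oxygen. C7 is drawn there as a stereocentre. The class is one in which two molecules become one; the level is B3LYP-D3(BJ)/def2-SVP in the gas phase, for geometries and harmonic frequencies too; both reaction energies are taken between the separate, relaxed molecules of the two sides, the reactant side's energy being taken off the product side's. This step's reaction energy is -26.9 kcal/mol in electronic energy and -21.5 kcal/mol with zero-point energy: a correction of +5.4 kcal/mol. Zero-point energy is what vibrations hold even at absolute zero; two molecules end as one, so free motion has turned into further vibrations, and the product side holds more zero-point energy. Over all 22,029 computed steps in which two molecules become one, whatever their class, none larger than 28 non-hydrogen atoms, the corrections centre on a median of +4.5 kcal/mol, with four in five between +3.4 kcal/mol and +5.6 kcal/mol; for a similar step of a class not counted here: add 4.5 kcal/mol to its electronic reaction energy; margin 1.1 kcal/mol. That count is mostly of cycloadditions, though, and a whole class of any kind can lie outside its margin. In this class by itself 174 steps are counted: a median correction of +5.3 kcal/mol, with four in five from +4.9 kcal/mol to +6.0 kcal/mol; this step lies inside that range. On a further step of the class the estimate of the reaction energy with zero-point energy is its electronic reaction energy plus 5.3 kcal/mol, give or take 0.7 kcal/mol (how far that range reaches from its median); the margins told here describe the correction's spread, not the reaction energy's accuracy. Worked on this step, the rule by the count of molecules gives -22.4 kcal/mol; computed: -21.5 kcal/mol; 0.9 kcal/mol apart, inside the count's margin of 1.1 kcal/mol. The class's rule, worked likewise: -26.9 kcal/mol plus 5.3 kcal/mol gives -21.6 kcal/mol, 0.1 kcal/mol from the computed -21.5 kcal/mol, inside the class's margin of 0.7 kcal/mol; here the class's rule comes nearer.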